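Start with what you can read off the drawing, `CC(=O)/[CH:7]=[CH:9]/[CH:8]=[CH2:1].Fc1cc(F)cc([CH:2]=[O:5])c1>>CC(=O)[C@@H:7]1[CH:9]=[CH:8][CH2:1][O:5][C@H:2]1c1cc(F)cc(F)c1`. An acetyl group sits on C7, at one end of the chain C7, C9, C8, C1, and the other end, C1, is a bare methylene. The aldehyde carbon C2 carries a phenyl ring with two fluorine atoms, and its double bond goes to O5.

Which bonds must change? Two bonds form, C7-C2 and C1-O5. As drawn, C2-O5 drops to a single bond, C7-C9 and C8-C1 drop to single bonds, and C9-C8 rises to a double bond. The product is a six-membered ring holding O5. As drawn, from left to right, this step is a hetero-Diels-Alder reaction of a diene with a heterodienophile. The transition state you are looking at is the exo one, with the acetyl carbonyl group s-cis to the C7-C9 double bond.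

What might you foresee from the structures alone? The forecaster reasoned that the acetyl group would make the diene a weak donor. It thought that the two fluorine atoms would leave the aldehyde electron-poor as well. The forecaster judged that two such partners with no acid present should face a barrier above that of an all-carbon analogue. For the reaction energy, it reasoned that the new carbon-oxygen single bond would only partly repay the strong carbonyl double bond. It also expected the lost conjugation of the acetyl group and of the aldehyde to reduce the driving force. The forecaster concluded that the step would run downhill by less than the all-carbon case.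

Now for the energies, and first the convention: unless the sentence names something else, read every energy as electronic energy at ωB97M-V/def2-TZVP on geometries from B3LYP-D3(BJ)/def2-SVP in the gas phase and every barrier as measured from the separated molecules. The calculation gives a barrier of 23.6 kcal/mol above the separated molecules, in electronic energy at ωB97M-V/def2-TZVP//B3LYP-D3(BJ)/def2-SVP in the gas phase. The blind forecast of 31.0 kcal/mol for the barrier in electronic energy above the separated molecules at ωB97M-V/def2-TZVP//B3LYP-D3(BJ)/def2-SVP in the gas phase was 7.4 kcal/mol too high.

Is that the only number for this saddle point? Take in zero-point energy and you reach a barrier of 25.5 kcal/mol above the separated molecules, in electronic energy with zero-point energy at ωB97M-V/def2-TZVP//B3LYP-D3(BJ)/def2-SVP in the gas phase. Enthalpy brings a barrier of 24.6 kcal/mol above the separated molecules, in enthalpy at ωB97M-V/def2-TZVP//B3LYP-D3(BJ)/def2-SVP in the gas phase. With free energy you arrive at a barrier of 39.5 kcal/mol above the separated molecules, in free energy (harmonic, 1 atm) at ωB97M-V/def2-TZVP//B3LYP-D3(BJ)/def2-SVP in the gas phase. Changing the standard state gives a barrier of 37.6 kcal/mol above the separated molecules, in free energy (harmonic, 1 M) at ωB97M-V/def2-TZVP//B3LYP-D3(BJ)/def2-SVP in the gas phase.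

What about the soft vibrations? The treatment of low modes after Grimme places each vibration's entropy between that of a harmonic oscillator and that of a free rotor, nearer the rotor the softer the vibration, while zero-point energy and enthalpy stay harmonic. That treatment yields a barrier of 40.4 kcal/mol above the separated molecules, in free energy (low modes after Grimme, 1 atm) at ωB97M-V/def2-TZVP//B3LYP-D3(BJ)/def2-SVP in the gas phase. At the other standard state you find a barrier of 38.5 kcal/mol above the separated molecules, in free energy (low modes after Grimme, 1 M) at ωB97M-V/def2-TZVP//B3LYP-D3(BJ)/def2-SVP in the gas phase.

Now keep the geometries and change the level: the barrier in electronic energy above the separated molecules in the gas phase, always with the saddle point and the minima on both sides as optimised at B3LYP-D3(BJ)/def2-SVP, comes to 18.0 kcal/mol at B3LYP-D3(BJ)/def2-SVP, 21.9 kcal/mol at B3LYP-D3(BJ)/def2-TZVP, 23.7 kcal/mol at ωB97X-D/6-311+G(d,p), 25.4 kcal/mol at ωB97X-D/def2-TZVP and 23.6 kcal/mol at ωB97M-V/def2-TZVP. Measure each against the geometry's own level. In electronic energy in the gas phase, the change from B3LYP-D3(BJ)/def2-SVP to B3LYP-D3(BJ)/def2-TZVP//B3LYP-D3(BJ)/def2-SVP raises the barrier, counted from the separated molecules, by 3.9 kcal/mol. Next, in electronic energy in the gas phase, the change from B3LYP-D3(BJ)/def2-SVP to ωB97X-D/6-311+G(d,p)//B3LYP-D3(BJ)/def2-SVP raises the barrier, counted from the separated molecules, by 5.7 kcal/mol. Finally, in electronic energy in the gas phase, the change from B3LYP-D3(BJ)/def2-SVP to ωB97X-D/def2-TZVP//B3LYP-D3(BJ)/def2-SVP raises the barrier, counted from the separated molecules, by 7.4 kcal/mol.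

Where does the step lead? The calculation arrives at a -22.5 kcal/mol reaction energy between the separate, relaxed molecules of the two sides, in electronic energy at ωB97M-V/def2-TZVP//B3LYP-D3(BJ)/def2-SVP in the gas phase. The blind forecast of -15.0 kcal/mol for the reaction energy in electronic energy between the separate, relaxed molecules of the two sides at ωB97M-V/def2-TZVP//B3LYP-D3(BJ)/def2-SVP in the gas phase was 7.5 kcal/mol too high. The path shows a -17.8 kcal/mol reaction energy between the minima at the two ends of the path, in electronic energy at ωB97M-V/def2-TZVP//B3LYP-D3(BJ)/def2-SVP in the gas phase. The geometry's own level shows a -12.5 kcal/mol reaction energy between the minima at the two ends of the path, in electronic energy at B3LYP-D3(BJ)/def2-SVP in the gas phase.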